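`FC(F)(F)[c:7]1[n:2][n:6][n:3](-c2ccccc2Cl)[n:5]1`

Let us start with what the drawing gives us. We have a five-membered ring of one carbon and four nitrogens. C7 is the ring carbon, and it carries the trifluoromethyl group. N3 carries a phenyl ring with a chlorine on the carbon next to the point of attachment. N5 sits between C7 and N3. N2 and N6 are joined to each other, with N2 bonded to C7 and N6 bonded to N3. Here is the step as we draw it: `FC(F)(F)[c:7]1[n:2][n:6][n:3](-c2ccccc2Cl)[n:5]1>>FC(F)(F)[C:7]#[N+:5][N-:3]c1ccccc1Cl.[N:2]#[N:6]`. As drawn, from left to right, this step is a loss of dinitrogen from a 2,5-disubstituted tetrazole to a nitrile imine. Two bonds break, C7-N2 and N3-N6. N2 and N6 leave as dinitrogen, and C7, N5 and N3 stay in one chain with the aryl group still on N3.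

What should this cost? The forecaster reasoned that the ring would have to give up its stabilisation. It also reasoned that the fragments would gain their full stability only once both triple bonds were well developed. It expected the effects of the trifluoromethyl group on C7 and the aryl group on N3 to roughly cancel. The forecaster concluded that these costs would set the barrier. The forecaster judged N3-N6 to be intrinsically weaker than C7-N2. It expected N3-N6 to lengthen first, with C7-N2 following. The forecaster reasoned that the electronic energy would rise toward the products, and that the transition state should therefore be late. It pictured one continuous stage through a single saddle.

Now we walk along the path. Barriers are counted from the minimum at the reactant end of the path; unless something else is named they are given in electronic energy, in the gas phase, at B3LYP-D3(BJ)/def2-SVP. The charges are IAO charges and the bond orders are of Wiberg's kind, in the IAO basis. We keep our eyes on C7-N2 and N3-N6. At 49% of the stretch of the path in which the bonds change the electronic energy at B3LYP-D3(BJ)/def2-SVP in the gas phase is 30.1 kcal/mol above the minimum at the reactant end of the path, with C7-N2 at 1.42 Å (bond order 1.06), N3-N6 at 2.20 Å (0.40).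

Which of the two bonds moves sooner? The blind forecast that N3-N6 would change before C7-N2 along the path holds: along the path C7-N2 lags behind N3-N6. N3-N6 reaches half of its change at 27% of the stretch of the path in which the bonds change, and C7-N2 reaches half of its change at 62% of that stretch.

Where does the transition state lie? The transition state comes at 67% of that stretch. The blind forecast that the transition state would be late holds: judged by how far the bond changes have come, the transition state is late.

How high does that saddle stand? The calculation gives a barrier of 36.8 kcal/mol in electronic energy above the minimum at the reactant end of the path at B3LYP-D3(BJ)/def2-SVP in the gas phase. Beside it we put a barrier of 46.8 kcal/mol in electronic energy above the minimum at the reactant end of the path at ωB97M-V/def2-TZVP//B3LYP-D3(BJ)/def2-SVP in the gas phase. The blind forecast of 40.0 kcal/mol for the barrier in electronic energy above the minimum at the reactant end of the path at B3LYP-D3(BJ)/def2-SVP in the gas phase lies 3.2 kcal/mol over the calculated value.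

Now the shape of the profile: the blind forecast that the path would run in one stage does not hold: the path runs in two stages through a single transition state, with no minimum between them.

We go back to C7-N2 and N3-N6. At 98% of the stretch of the path in which the bonds change the electronic energy at B3LYP-D3(BJ)/def2-SVP in the gas phase is 26.2 kcal/mol above the minimum at the reactant end of the path, with C7-N2 at 2.33 Å (bond order 0.09), N3-N6 at 2.54 Å (0.06). The point at 98% of that stretch is not the path's end: its energy stands 9.5 kcal/mol above the minimum at the product end of the path. The step as drawn carries a 16.7 kcal/mol reaction energy in electronic energy between the minima at the two ends of the path at B3LYP-D3(BJ)/def2-SVP in the gas phase.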